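`CC(C)/[CH:7]=[S+:1]/[O-:6].Fc1cccc([CH:4]=[CH2:5])c1>>CC(C)[C@H:7]1[S:1][O:6][C@H:4](c2cccc(F)c2)[CH2:5]1`

`CC(C)/[CH:7]=[S+:1]/[O-:6].C1CC([CH:4]=[CH2:5])C1>>CC(C)[C@@H:7]1[S:1][O:6][C@@H:4](C2CCC2)[CH2:5]1`

The pair shown is made of two reactions of a single class: from left to right as drawn, a 1,3-dipolar cycloaddition of a sulfine (a thiocarbonyl oxide) to an alkene each time.

The 3-fluorophenyl member and the cyclobutyl member have the same sulfine on the left-hand side: C7 bears an isopropyl group and a hydrogen and is double-bonded to S1, which carries a formal positive charge and is bonded to O6, which carries a formal negative charge. Its partner in each reaction is an alkene with a double bond between the methylene end C5 and C4, the carbon that bears the substituent. On the right-hand side of each reaction stands one neutral molecule, a saturated five-membered ring of the atoms S1, O6, C4, C5 and C7. Two bonds form: C7-C5 and O6-C4. C7-S1 drops to a single bond, and C5-C4 drops to a single bond. The formal charges on S1 and O6 are gone. The one group that is changed is the substituent on C4: a 3-fluorophenyl group in the 3-fluorophenyl member and a cyclobutyl group in the cyclobutyl member. On the left-hand side this group stands directly on the alkene carbon C4; on the right-hand side it stands directly on the ring carbon C4, now bonded to O6. It therefore sits on an atom whose bonds change, on both sides. In the 3-fluorophenyl group, the fluorine stands further off, meta to the point of attachment.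

The structures of reactants and products were optimised once, at B3LYP-D3(BJ)/def2-SVP, and both levels use them; which member has the lower, that is the more negative, reaction energy is said only for differences above 1.0 kcal/mol; either member's reaction energy is a difference between the separate, relaxed molecules of the two sides: right-hand side less left-hand side; neither the kind of energy nor the medium changes: each number is an electronic reaction energy in the gas phase.

The 3-fluorophenyl member has a reaction energy of -36.1 kcal/mol at M06-2X/def2-TZVP, the cyclobutyl member one of -38.6 kcal/mol, so that the cyclobutyl member lies 2.5 kcal/mol lower.

Taken at ωB97M-V/def2-TZVP, the reaction energy is -35.7 kcal/mol in the 3-fluorophenyl member's case and -37.9 kcal/mol in the cyclobutyl member's: the cyclobutyl member is lower in reaction energy by 2.2 kcal/mol.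

Run the cyclobutyl member's reaction forwards and the 3-fluorophenyl member's backwards, on paper: the energy of that exchange is the cyclobutyl member's reaction energy less the 3-fluorophenyl member's.

From M06-2X/def2-TZVP to ωB97M-V/def2-TZVP, +0.4 kcal/mol is the shift of the 3-fluorophenyl member's reaction energy and +0.7 kcal/mol that of the cyclobutyl member's; with its sign, the difference is -2.5 kcal/mol before and -2.2 kcal/mol after the change, 0.3 kcal/mol apart.

The count for this class covers 480 pairs built from 376 reactions: by size, reaction energies shift by 0.6 kcal/mol in the median and differences change by 0.3 kcal/mol; eight in ten differences change by no more than 0.7 kcal/mol; a lower member can be named at M06-2X/def2-TZVP in 354 pairs: at ωB97M-V/def2-TZVP the same member is lower in 334, the other in none, and the call is too close in 20; this pair is part of that count.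

For one more pair from the class, the difference at M06-2X/def2-TZVP serves as the estimate at ωB97M-V/def2-TZVP, to within 0.7 kcal/mol eight times out of ten; in 334 of the 354 ranked pairs the lower member stays the same; for a single reaction energy the median shift is 0.6 kcal/mol, two times the difference's 0.3 kcal/mol or more; the 0.7 kcal/mol reflects how the differences scatter, not how accurate either level is.

In this pair the difference changes by 0.3 kcal/mol, within the rule's 0.7 kcal/mol; and the cyclobutyl member keeps the lower reaction energy from M06-2X/def2-TZVP to ωB97M-V/def2-TZVP.

How often such an estimate holds was counted on some computed cases of the class; for further cases it may hold less often.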